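Which bonds are made and broken, and between which labelled atoms, in the step `[CH:6]#[N+:8][O-:3].CN(C)C(=O)[C:1]#[N:9]>>CN(C)C(=O)[c:1]1[o:3][n:8][cH:6][n:9]1`?

As drawn, from left to right, this step is a 1,3-dipolar cycloaddition of a nitrile oxide to a nitrile.

Two bonds have to be made: C6-N9 forms and O3-C1 forms. Nothing is lost outright: C6-N8 drops to a double bond, N9-C1 drops to a double bond, and N8-O3 is drawn as a single bond on both sides of the arrow.

One molecule is the nitrile oxide, a chain of three heavy atoms: C6, N8 and O3. C6 carries one hydrogen beside its triple bond to N8. N8 stands in the middle of the chain, joined to C6 and to O3, and bears a formal positive charge. O3 is the end of the chain and bears a formal negative charge.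

The other molecule is the nitrile. Its cyano group consists of C1 and N9, joined by a triple bond, and N9 is the end atom of the molecule. C1 carries a dimethylamide group through that group's carbonyl carbon, and the amide nitrogen bears two methyl groups. None of the atoms of the dimethylamide group has a label.

The new bonds join the carbon end of the nitrile oxide, C6, to the nitrogen of the cyano group, N9, and the oxygen end, O3, to the carbon of the cyano group, C1. At the saddle point the reacting atoms form a ring of five atoms.

The product is a neutral five-membered ring, in the sequence C1, O3, N8, C6, N9, with formal charges on neither N8 nor O3. C1 now bears O3, N9 and the dimethylamide group, and C6 bears N8, N9 and its hydrogen.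

In this class two molecules meet at the saddle point; level, geometries and harmonic frequencies: B3LYP-D3(BJ)/def2-SVP, gas phase; both barriers count from the separated molecules. Added here is the change in zero-point energy, the energy that a molecule's vibrations keep even at absolute zero. In electronic energy 10.3 kcal/mol, with zero-point energy 11.6 kcal/mol: this reaction's correction comes to +1.3 kcal/mol. In the 56 reactions counted for this class the median correction is +0.7 kcal/mol, four in five from +0.4 kcal/mol to +1.2 kcal/mol. A margin of 0.5 kcal/mol around the electronic barrier plus 0.7 kcal/mol took in at least four in five of these reactions: keep it for a further reaction. This reaction's own sum, 11.0 kcal/mol, misses the computed 11.6 kcal/mol by 0.6 kcal/mol: outside the margin.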